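`CN(C)C(=O)[C@H:4]1[CH2:5][C:7](=O)[CH2:1]1`

Which bonds among C1, C4, C5 and C7 have to be made and broken in `CN(C)C(=O)[C@H:4]1[CH2:5][C:7](=O)[CH2:1]1>>CN(C)C(=O)[CH:4]=[CH2:1].O=[C:7]=[CH2:5]`? The step drawn here, read from left to right, is a [2+2] cycloreversion of a cyclobutanone to a ketene and an alkene.

Start with the reactant, `CN(C)C(=O)[CH:4]1[CH2:5][C:7](=O)[CH2:1]1`. You find a four-membered ring of carbon atoms, and you can walk round it in this order: C4, C5, C7, C1, and back to C4. What sits on each corner? C4 carries one hydrogen and the dimethylamide group, attached through that group's carbonyl carbon, and it is not a stereocentre, since only the labels tell its two ring branches apart. C5 and C1 are methylene groups, each with two hydrogens. C7 is the ketone carbon of the ring, with a double bond to its oxygen.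

Now, which ring bonds are lost? Two bonds break: C4-C5 and C1-C7. These two share no atom, and between them they cut the ring into two pieces of two carbons each. And what is made? You will find no connection between atoms that were apart, because each of the remaining ring bonds is already there in the reactant. Those two bonds change in order: C5-C7 rises to a double bond, and C4-C1 rises to a double bond. No bond inside the dimethylamide group changes, and no hydrogen moves from one carbon to another.

What do you hold at the end? You hold two molecules, `[CH2:1]=[CH:4]C(=O)N(C)C` and `[CH2:5]=[C:7]=O`. The new double bond C4-C1 gives the alkene, in which C4 bears its hydrogen and the dimethylamide group and C1 is a methylene end. The new double bond C5-C7 gives the ketene, in which C7 bears the oxygen and C5 its two hydrogens.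

Both barriers count from the reactant at its lowest located minimum, at B3LYP-D3(BJ)/def2-SVP in the gas phase, with geometries and harmonic frequencies of that level; in this class one molecule passes through the saddle point. Zero-point energy is what a molecule's vibrations keep at absolute zero; a barrier takes in its change from starting point to saddle point. 48.9 kcal/mol in electronic energy, 46.9 kcal/mol with zero-point energy: a correction of -2.0 kcal/mol. 44 reactions counted for the class: a median correction of -2.2 kcal/mol, four in five between -2.6 kcal/mol and -2.0 kcal/mol. Among these reactions a correction of -2.2 kcal/mol brought the electronic barrier to the one with zero-point energy, within a margin of 0.4 kcal/mol, in at least four cases in five. For this reaction the median correction gives 46.7 kcal/mol, the computed barrier 46.9 kcal/mol: a gap of 0.2 kcal/mol, inside the margin.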